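How high is the barrier of the step `C1CC12[CH:7]=[CH:1][CH:4]=[CH:2]2.C/[N:8]=[CH:6]/C1CC1>>C[N:8]1[C@@H:2]2C3(CC3)[C@@H:7]([CH:1]=[CH:4]2)[C@H:6]1C1CC1`, and what exactly does that number count?

In the first molecule, C7 and C2 sit in a five-membered ring, and both are joined to the spiro carbon that also belongs to a cyclopropane ring. In the imine, N8 bears a methyl group and C6 bears a cyclopropyl group. C7 is bonded to C1, C2 to C4, and C1 to C4, so the ring is a diene with C7 and C2 as its ends. As drawn, C7-C6 and C2-N8 form. C1-C4 rises to a double bond, while C7-C1, C4-C2 and C6-N8 each drop to a single bond. In the transition state the reacting atoms form a ring of six atoms, and its shape is endo, with cyclopropyl as the reference group.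

As drawn, from left to right, this step is a hetero-Diels-Alder reaction of a diene with a heterodienophile.

The forecaster reasoned that the imine had no electron-withdrawing activation, so its frontier-orbital match with the ring should be only modest. That match would push the barrier above that of an activated alkene with the same diene. The forecaster expected the spiro cyclopropane to change the barrier little. The forecaster argued that trading two pi bonds for two sigma bonds should be strongly favourable. It reasoned that the worth of the imine pi bond and the cost of the bicyclic skeleton would leave a downhill step smaller than for an all-carbon analogue.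

Turning to the energies, unless something else is named, barriers are counted from the separated molecules and given in electronic energy, in the gas phase, at ωB97M-V/def2-TZVP//B3LYP-D3(BJ)/def2-SVP. The calculation gives a 31.6 kcal/mol barrier at ωB97M-V/def2-TZVP//B3LYP-D3(BJ)/def2-SVP in the gas phase, in electronic energy, above the separated molecules. The blind forecast of 27.0 kcal/mol for the barrier in electronic energy above the separated molecules at ωB97M-V/def2-TZVP//B3LYP-D3(BJ)/def2-SVP in the gas phase lies 4.6 kcal/mol under the calculated value.

Zero-point energy comes next, with a 32.9 kcal/mol barrier at ωB97M-V/def2-TZVP//B3LYP-D3(BJ)/def2-SVP in the gas phase, in electronic energy with zero-point energy, above the separated molecules. Enthalpy follows, with a 32.1 kcal/mol barrier at ωB97M-V/def2-TZVP//B3LYP-D3(BJ)/def2-SVP in the gas phase, in enthalpy, above the separated molecules. The free energy then brings a 46.1 kcal/mol barrier at ωB97M-V/def2-TZVP//B3LYP-D3(BJ)/def2-SVP in the gas phase, in free energy (harmonic, 1 atm), above the separated molecules. The treatment of the low modes leads to a 46.5 kcal/mol barrier at ωB97M-V/def2-TZVP//B3LYP-D3(BJ)/def2-SVP in the gas phase, in free energy (low modes after Grimme, 1 atm), above the separated molecules.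

The standard state of a free energy is the reference concentration of the dissolved species, or the reference pressure of a gas, to which that free energy refers. The molar standard state brings a 44.2 kcal/mol barrier at ωB97M-V/def2-TZVP//B3LYP-D3(BJ)/def2-SVP in the gas phase, in free energy (harmonic, 1 M), above the separated molecules, and beside it stands a 44.6 kcal/mol barrier at ωB97M-V/def2-TZVP//B3LYP-D3(BJ)/def2-SVP in the gas phase, in free energy (low modes after Grimme, 1 M), above the separated molecules.

Where does the step lead? The two sides differ by a -10.8 kcal/mol reaction energy at ωB97M-V/def2-TZVP//B3LYP-D3(BJ)/def2-SVP in the gas phase, in electronic energy, between the separate, relaxed molecules of the two sides. The blind forecast of -22.0 kcal/mol for the reaction energy in electronic energy between the separate, relaxed molecules of the two sides at ωB97M-V/def2-TZVP//B3LYP-D3(BJ)/def2-SVP in the gas phase lies 11.2 kcal/mol under the calculated value. The path itself has a -7.0 kcal/mol reaction energy at ωB97M-V/def2-TZVP//B3LYP-D3(BJ)/def2-SVP in the gas phase, in electronic energy, between the minima at the two ends of the path. The same minima also carry a -3.6 kcal/mol reaction energy at B3LYP-D3(BJ)/def2-SVP in the gas phase, in electronic energy, between the minima at the two ends of the path.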